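`C[C:9]1(C)[N:6]=[N:4][C:7](C#N)(C#N)[S:5]1`

We start with the groups: C9 carries two methyl groups, and C7 carries two cyano groups. The ring on the board has five members. S5 joins those two carbons on one side, and the pair N6 and N4 joins them on the other. Here is the step as drawn: `C[C:9]1(C)[N:6]=[N:4][C:7](C#N)(C#N)[S:5]1>>C[C:9](C)=[S+:5][C-:7](C#N)C#N.[N:6]#[N:4]`.

As drawn, from left to right, this step is a loss of dinitrogen from a 2,5-dihydro-1,3,4-thiadiazole to a reactive thiocarbonyl ylide, which goes on to a thiirane in the Barton-Kellogg olefination.

Reading across the arrow, C9-N6 and N4-C7 break. C9-S5 rises to a double bond, and N6-N4, drawn double in the ring, leaves as the triple bond of dinitrogen. On the right, S5 carries a formal positive charge and C7 a formal negative charge.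

What should we make of this from the structures alone? The forecaster reasoned that the two cyano groups would stabilize negative charge as N4-C7 lengthens. The forecaster thought the two methyl groups would help the positive end at sulfur. It reasoned that the two cyano groups should make this ring easier to open than an unsubstituted one. The forecaster judged that the new triple bond should more than pay for the two lost single bonds and the charge-separated ylide. The product dipole was thought to be a high-energy species even with its stabilizing groups, which would hold back the energy released.

Now let us put numbers on the board. The level is ωB97M-V/def2-TZVP//B3LYP-D3(BJ)/def2-SVP in the gas phase and the energies are given in electronic energy, unless something else is named; a barrier is counted from the reactant at its lowest located minimum.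

The climb from the ring to the saddle point comes out as a 15.0 kcal/mol barrier in electronic energy above the reactant at its lowest located minimum at ωB97M-V/def2-TZVP//B3LYP-D3(BJ)/def2-SVP in the gas phase. The blind forecast of 25.0 kcal/mol for the barrier in electronic energy above the reactant at its lowest located minimum at ωB97M-V/def2-TZVP//B3LYP-D3(BJ)/def2-SVP in the gas phase lies 10.0 kcal/mol over the calculated value.

That is one barrier of several, so we walk through the kinds of energy. Zero-point energy is the energy of vibration that every structure keeps even in its lowest vibrational state. With that term included, we arrive at a 13.2 kcal/mol barrier in electronic energy with zero-point energy above the reactant at its lowest located minimum at ωB97M-V/def2-TZVP//B3LYP-D3(BJ)/def2-SVP in the gas phase. Enthalpy brings us to a 13.5 kcal/mol barrier in enthalpy above the reactant at its lowest located minimum at ωB97M-V/def2-TZVP//B3LYP-D3(BJ)/def2-SVP in the gas phase. The next entry on the board is a 13.6 kcal/mol barrier in free energy (harmonic, 1 atm) above the reactant at its lowest located minimum at ωB97M-V/def2-TZVP//B3LYP-D3(BJ)/def2-SVP in the gas phase. Giving the low modes their own treatment, we write down a 13.1 kcal/mol barrier in free energy (low modes after Grimme, 1 atm) above the reactant at its lowest located minimum at ωB97M-V/def2-TZVP//B3LYP-D3(BJ)/def2-SVP in the gas phase. The standard state is the last switch, and the harmonic route stands at a 13.6 kcal/mol barrier in free energy (harmonic, 1 M) above the reactant at its lowest located minimum at ωB97M-V/def2-TZVP//B3LYP-D3(BJ)/def2-SVP in the gas phase. The other route stands at a 13.1 kcal/mol barrier in free energy (low modes after Grimme, 1 M) above the reactant at its lowest located minimum at ωB97M-V/def2-TZVP//B3LYP-D3(BJ)/def2-SVP in the gas phase.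

Next we hold the structures still and vary the method. Keeping the structures of the saddle point and of the minima on both sides as B3LYP-D3(BJ)/def2-SVP gave them, the barrier in electronic energy above the reactant at its lowest located minimum in the gas phase is 9.4 kcal/mol at B3LYP-D3(BJ)/def2-SVP, 9.5 kcal/mol at B3LYP-D3(BJ)/6-31G(d), 14.2 kcal/mol at PBE0-D3(BJ)/def2-SVP, 17.3 kcal/mol at ωB97X-D/def2-SVP and 15.0 kcal/mol at ωB97M-V/def2-TZVP.

We can also take the shifts one at a time. Staying with the same functional, set against B3LYP-D3(BJ)/def2-SVP, B3LYP-D3(BJ)/6-31G(d)//B3LYP-D3(BJ)/def2-SVP moves the barrier, counted from the reactant at its lowest located minimum, by 0.1 kcal/mol, which counts as about the same, both in electronic energy in the gas phase. With a change of functional, set against B3LYP-D3(BJ)/def2-SVP, PBE0-D3(BJ)/def2-SVP//B3LYP-D3(BJ)/def2-SVP raises the barrier, counted from the reactant at its lowest located minimum, by 4.8 kcal/mol, both in electronic energy in the gas phase. With another functional again, set against B3LYP-D3(BJ)/def2-SVP, ωB97X-D/def2-SVP//B3LYP-D3(BJ)/def2-SVP raises the barrier, counted from the reactant at its lowest located minimum, by 7.9 kcal/mol, both in electronic energy in the gas phase.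

Where does the step lead? The path ends with a reaction energy in electronic energy between the minima at the two ends of the path at ωB97M-V/def2-TZVP//B3LYP-D3(BJ)/def2-SVP in the gas phase that comes to -19.8 kcal/mol. We also note a reaction energy in electronic energy between the minima at the two ends of the path at B3LYP-D3(BJ)/def2-SVP in the gas phase that comes to -18.3 kcal/mol. The products apart show a reaction energy in electronic energy between the separate, relaxed molecules of the two sides at ωB97M-V/def2-TZVP//B3LYP-D3(BJ)/def2-SVP in the gas phase that comes to -17.8 kcal/mol. The blind forecast of -14.0 kcal/mol for the reaction energy in electronic energy between the separate, relaxed molecules of the two sides at ωB97M-V/def2-TZVP//B3LYP-D3(BJ)/def2-SVP in the gas phase lies 3.8 kcal/mol over the calculated value.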